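The bonds to name in `CC(C)[C@@H]1[C@@H](C)[C@@H:4]2[N:1]=[N:3][C@H:6]1[CH:9]=[N:8]2>>CC(C)[C@@H]1[C@@H](C)[CH:4]=[N:8][CH:9]=[CH:6]1.[N:3]#[N:1]` are C6-N3 and N1-C4, and both break. In the reactant, the bridgehead carbons C4 and C6 are joined through N1 and N3, through N8 and C9, and through the two carbons that carry the methyl and the isopropyl groups. N1 and N3 leave as dinitrogen. The other product is a six-membered ring with one nitrogen in it. In the drawing, N1-N3 rises to a triple bond, C4-N8 rises to a double bond, C6-C9 rises to a double bond, and N8-C9 drops to a single bond. The step drawn here, read from left to right, is a retro-Diels-Alder loss of dinitrogen from the bridged adduct of an azine and an alkene or allene.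

How high is the climb to the saddle point of this step? Which number do we mean by that, when one saddle point can be quoted in several kinds of energy, at several levels and in several media? What does each choice do to it?

Let us fix our ground before we write anything down: unless the sentence names something else, read every energy as electronic energy at ωB97M-V/def2-TZVP on geometries from B3LYP-D3(BJ)/def2-SVP in the gas phase and every barrier as measured from the reactant at its lowest located minimum. On that footing, the board gets a barrier that comes to 11.7 kcal/mol in electronic energy above the reactant at its lowest located minimum at ωB97M-V/def2-TZVP//B3LYP-D3(BJ)/def2-SVP in the gas phase.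

Now we go from one kind of energy to the next, starting from that bare electronic number. Zero-point energy is the vibrational energy a molecule keeps even in its lowest vibrational state. With that term in, we write down a barrier that comes to 9.8 kcal/mol in electronic energy with zero-point energy above the reactant at its lowest located minimum at ωB97M-V/def2-TZVP//B3LYP-D3(BJ)/def2-SVP in the gas phase. Enthalpy is the next column on the board, with a barrier that comes to 10.0 kcal/mol in enthalpy above the reactant at its lowest located minimum at ωB97M-V/def2-TZVP//B3LYP-D3(BJ)/def2-SVP in the gas phase. Free energy is next, and the calculation has a barrier that comes to 9.6 kcal/mol in free energy (harmonic, 1 atm) above the reactant at its lowest located minimum at ωB97M-V/def2-TZVP//B3LYP-D3(BJ)/def2-SVP in the gas phase. Then we change the treatment of the low modes and write a barrier that comes to 9.6 kcal/mol in free energy (low modes after Grimme, 1 atm) above the reactant at its lowest located minimum at ωB97M-V/def2-TZVP//B3LYP-D3(BJ)/def2-SVP in the gas phase. The standard state is the last item in this column, and the low-mode treatment has a barrier that comes to 9.6 kcal/mol in free energy (low modes after Grimme, 1 M) above the reactant at its lowest located minimum at ωB97M-V/def2-TZVP//B3LYP-D3(BJ)/def2-SVP in the gas phase.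

Now we keep the geometries and change only the level. Keeping the structures of the saddle point and of the minima on both sides as B3LYP-D3(BJ)/def2-SVP gave them, the barrier in electronic energy above the reactant at its lowest located minimum in the gas phase is 8.4 kcal/mol at B3LYP-D3(BJ)/def2-SVP, 8.1 kcal/mol at B3LYP-D3(BJ)/6-31G(d), 12.2 kcal/mol at PBE0-D3(BJ)/def2-SVP, 11.2 kcal/mol at PBE0-D3(BJ)/def2-TZVP and 11.7 kcal/mol at ωB97M-V/def2-TZVP.

Last comes the medium, with two continuum entries on our board. For the first, the barrier, counted from the reactant at its lowest located minimum, rises by 2.4 kcal/mol on the way from the gas phase into the SMD (solvation model based on density) continuum model of acetonitrile, at B3LYP-D3(BJ)/def2-SVP, in electronic energy. For the second, the barrier, counted from the reactant at its lowest located minimum, rises by 1.2 kcal/mol on the way from the gas phase into the SMD (solvation model based on density) continuum model of toluene, at B3LYP-D3(BJ)/def2-SVP, in electronic energy.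

Where does the step lead? The step has a reaction energy that comes to -33.7 kcal/mol in electronic energy between the minima at the two ends of the path at ωB97M-V/def2-TZVP//B3LYP-D3(BJ)/def2-SVP in the gas phase.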